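Notes to self on how to size up a barrier from its relatives. Start with the bonds. In `[CH-:9]=[NH2+:8].C[CH:5](O)CN>>C[C:5](O)(CN)[CH2:9][NH2:8]` the carbon C9 of `[CH-:9]=[NH2+:8]` goes into the C5-H5 bond of `C[CH:5](O)CN`. C9-H5 forms, C5-C9 forms, C5-H5 breaks. C5 is the carbon that carries the hydroxyl group, a methyl group and the aminomethyl arm; in the product `C[C:5](O)(CN)[CH2:9][NH2:8]` it holds a second aminomethyl arm where H5 used to be. C5, H5 and C9 make the three-membered ring at the saddle point, and N8 hangs on C9 outside that ring. Which other reactions change the same bonds, and what do their barriers tell me before I look at this one?

The class is defined by the bonds that form, break and change their bond order (C9-H5 and C5-C9 form, C5-H5 breaks, and C9-N8 changes its bond order), by two reactant molecules and by the RGD1 data set, computed anew at B3LYP-D3(BJ)/def2-SVP; nothing else is shared by rule. The numbers of the class are counted over 36 of the reactions of this class from the RGD1 data set that we have computed anew, each with a path of our own that joins its two ends.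

Convention, written down once so I do not mix things up later: the level is ωB97M-V/def2-TZVP//B3LYP-D3(BJ)/def2-SVP in the gas phase and the energies are given in electronic energy, unless something else is named; a barrier is counted from the complex of the two partners. How high do the relatives sit? The middle of the distribution is a median barrier of the class of 29.7 kcal/mol in electronic energy above the complex of the two partners. The upper end is marked by a 90th-percentile barrier of the class of 39.7 kcal/mol. That median is the anchor I carry into the case.

What does the card say for this reaction when this reaction is kept out of the count? Here the class card's estimate of 29.7 kcal/mol for the barrier in electronic energy above the complex of the two partners at ωB97M-V/def2-TZVP//B3LYP-D3(BJ)/def2-SVP in the gas phase, made without this reaction, came out 0.8 kcal/mol too low. How good is this way of estimating over the whole set? The check yields a mean absolute error of 5.3 kcal/mol for the card's own estimate of the barrier in electronic energy (the median of the other members), each member left out in turn.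

Now the case's own energies. The path through the saddle point has a 30.5 kcal/mol barrier in electronic energy above the complex of the two partners at ωB97M-V/def2-TZVP//B3LYP-D3(BJ)/def2-SVP in the gas phase. From end to end the calculation finds a reaction energy of -50.8 kcal/mol in electronic energy between the minima at the two ends of the path at ωB97M-V/def2-TZVP//B3LYP-D3(BJ)/def2-SVP in the gas phase.

Lengths next, same game. How wide is the spread of the carbon-carbon distance among the relatives? The saddle points counted have a 10th-percentile C5-C9 length of 2.20 Å at the transition states of the class, a median C5-C9 length of 2.30 Å and a 90th-percentile C5-C9 length of 2.43 Å. For the breaking bond I only have the short end noted, a 10th-percentile C5-H5 length of 1.36 Å.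

Then the estimates for this reaction, bond by bond. For the new bond to hydrogen, the class card's estimate of 1.22 Å for C9-H5 at the transition state, made without this reaction, came out 0.02 Å too long. For the new carbon-carbon bond, the class card's estimate of 2.29 Å for C5-C9 at the transition state, made without this reaction, came out 0.07 Å too short. For the bond that breaks, the class card's estimate of 1.45 Å for C5-H5 at the transition state, made without this reaction, came out 0.05 Å too short. The optimised saddle point itself has 1.20 Å for C9-H5 and 2.36 Å for C5-C9 and 1.50 Å for C5-H5 at the transition state.

How far along is the carbon-carbon bond relative to the hydrogen transfer? A note on the yardstick for that: the bond orders are of Wiberg's kind, in the IAO basis, at B3LYP-D3(BJ)/def2-SVP. On the forming side, at the transition state, C5-C9 is less advanced than C9-H5. Against the breaking bond, at the transition state, C5-C9 is less advanced than C5-H5. Where on the path does this put the top? By the computed progress, the saddle point is late.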